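Which bonds change in the step `CN1C[C:5](=O)[CH:4]1O.C[NH:8]C>>CN(C[C:5](=O)[N:8](C)C)[CH2:4]O`, and what does the calculation give for its barrier?

C4-H8 and N8-C5 have to form, and N8-H8 and C4-C5 have to break. The class of this step gathers steps that start from two molecules, drawn from a public data set and recomputed alike, in each of which, as here, a carbon-hydrogen bond forms, a carbon-nitrogen bond forms, a carbon-carbon bond breaks and a hydrogen-nitrogen bond breaks. Membership goes by the changing bonds and by which of them share an atom, not by what else the molecules bear; the largest member has 10 non-hydrogen atoms.

One reactant, `CN1C[C:5](=O)[CH:4]1O`, is a four-membered ring of one nitrogen and three carbon atoms. The ring nitrogen carries a methyl group and is bonded to a methylene carbon on one side and to C4 on the other. The methylene carbon lies between the nitrogen and the carbonyl carbon C5, and C5 is bonded to C4. C4 bears a hydroxyl group and one hydrogen. The other reactant, `C[NH:8]C`, is dimethylamine, in which N8 bears two methyl groups and H8. Neither reactant carries a formal charge.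

Each of the four atoms C4, C5, N8 and H8 stands in two of the changing bonds. At the saddle point these reacting atoms form a ring of four atoms.

The product, `CN([CH2:4]O)C[C:5](=O)[N:8](C)C`, is an open chain, and the four-membered ring of the reactant is gone. C5 now bears N8 and belongs to a dimethylamide group. C4 now carries the former H8 beside its original hydrogen, its hydroxyl group and the methyl-bearing nitrogen, and it has become the carbon of a hydroxymethyl group.

Counted from the separated molecules: electronic energies, gas phase, geometries from B3LYP-D3(BJ)/def2-SVP throughout. This step's barrier reads 38.4 kcal/mol at M06-2X/def2-TZVP and 39.9 kcal/mol at ωB97M-V/def2-TZVP, a move by +1.5 kcal/mol. In its class, 90 steps computed alike, the same change comes to +0.6 kcal/mol in the median and to between +0.1 kcal/mol and +1.1 kcal/mol in eight of ten: this step lies over the upper end of that span. A next step of this class computed alike: its barrier at M06-2X/def2-TZVP plus the class's median, give or take 0.5 kcal/mol, is what to expect at ωB97M-V/def2-TZVP: it held in eight of ten or more of these steps. This step's own barriers, 38.4 kcal/mol at M06-2X/def2-TZVP and 39.9 kcal/mol at ωB97M-V/def2-TZVP, differ by 1.5 kcal/mol; adding the median gives 39.0 kcal/mol and leaves 0.9 kcal/mol: outside the allowance. This step belongs to the 90 steps counted.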